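`C/[N:6]=[CH:7]/[CH:1]=[C:3](/c1ccccc1F)[CH3:9]>>C[NH:6]/[CH:7]=[CH:1]\[C:3](c1ccccc1F)=[CH2:9]`

`C/[N:6]=[CH:7]/[CH:1]=[C:3](/c1cccc([N+](=O)[O-])c1)[CH3:9]>>C[NH:6]/[CH:7]=[CH:1]\[C:3](c1cccc([N+](=O)[O-])c1)=[CH2:9]`

The two reactions shown share their class: either one, taken from left to right as drawn, is a [1,5] sigmatropic shift of hydrogen from a methyl group, cis to the imine carbon and facing the lone pair of nitrogen, to the nitrogen of a 1-azadiene, giving a dienamine.

Common to the 2-fluorophenyl member and the 3-nitrophenyl member is the chain of five atoms N6, C7, C1, C3 and C9, with a methyl group on N6 at one end and H9 on C9 at the other. The left-hand side of each reaction is the azadiene, with C9 as a methyl carbon on C3. The right-hand side is the dienamine, with C9 as a methylene end on C3. Between the two sides, in both members alike, the H9-N6 bond forms and the H9-C9 bond breaks. C1-C7 rises to a double bond, and C9-C3 rises to a double bond. C7-N6 drops to a single bond, and C3-C1 drops to a single bond.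

The one group changed is the aryl ring on C3: a 2-fluorophenyl ring in the 2-fluorophenyl member, a 3-nitrophenyl ring in the 3-nitrophenyl member. On both sides of each reaction this ring is bonded directly to C3, an atom whose bonds change. Within the ring, the fluorine of the 2-fluorophenyl member stands on a carbon next to the attachment carbon, three bonds from C3. The nitro group of the 3-nitrophenyl member stands on a carbon two bonds from the attachment carbon, with its nitrogen four bonds from C3.

Either member's reaction energy is a difference between the reactant and the product, each at its lowest located minimum: right-hand side less left-hand side; lower means further towards the negative; at 1.0 kcal/mol or less apart, two reaction energies are too close to call; the same structures, optimised at B3LYP-D3(BJ)/def2-SVP, are used for both kinds of energy, and the harmonic frequencies come from that level; the level B3LYP-D3(BJ)/def2-SVP and the gas phase are common to the four reaction energies; free energy is meant at 298.15 K, with each molecule as an ideal gas at 1 atm. In electronic energy the 2-fluorophenyl member shows a reaction energy of 3.1 kcal/mol, the 3-nitrophenyl member one of 2.0 kcal/mol, so that the 3-nitrophenyl member lies 1.1 kcal/mol lower. The reaction energies in free energy are 3.8 kcal/mol (the 2-fluorophenyl member) and 3.0 kcal/mol (the 3-nitrophenyl member): too close to call, the difference being 0.8 kcal/mol. On paper, the 3-nitrophenyl member's reaction forwards and the 2-fluorophenyl member's backwards add up to an exchange, whose energy is the 3-nitrophenyl member's reaction energy less the 2-fluorophenyl member's. Between electronic energy and free energy the shifts in reaction energy are +0.7 kcal/mol for the 2-fluorophenyl member, +1.0 kcal/mol for the 3-nitrophenyl member; the difference between the two changes by 0.3 kcal/mol, from -1.1 kcal/mol to -0.8 kcal/mol. The count for this class covers 146 pairs built from 120 reactions: one reaction energy shifts by 1.1 kcal/mol and a pair's difference by 0.5 kcal/mol (median sizes); in eight pairs out of ten the difference changes by 0.9 kcal/mol at most; of 95 pairs with a lower member in electronic energy, that member is still the lower in free energy in 80, the other one in none, and the call is too close in 15; the pairs counted for the class include this pair. For a pair of the class that was not counted, carry the difference in electronic energy over unchanged; eight times out of ten the difference in free energy lies within 0.9 kcal/mol of that; the ranking is kept in 80 of 95 ranked pairs; a difference changes by 0.5 kcal/mol in the median, a reaction energy on its own shifts by 1.1 kcal/mol: at least twice as much; what is measured is the change of the kind of energy, not the error of the harmonic treatment. Held against that rule, this pair's difference changes by 0.3 kcal/mol, within the rule's 0.9 kcal/mol; the ranking that can be given in electronic energy, with the 3-nitrophenyl member lower, is too close to call in free energy.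

How often such an estimate holds was counted on some computed cases of the class; for further cases it may hold less often.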